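Let us start at the board with the step as drawn: `O=[N+]([O-])c1ccc([C@H:3]([CH:8]=[CH2:7])[O:2][C:6](C(Cl)(Cl)Cl)=[NH:4])cc1>>O=[N+]([O-])c1ccc(/[CH:3]=[CH:8]\[CH2:7][NH:4][C:6](C(Cl)(Cl)Cl)=[O:2])cc1`. On the left, C3 carries the nitroaryl ring and O2, and its neighbour C8 is double-bonded to the terminal C7. O2 is joined to C6, which bears the trichloromethyl group and a double bond to N4, and N4 carries one hydrogen. On the right, N4 sits on C7, C6 has a double bond to O2, and the alkene, cis as drawn, stands between C3 and C8. So N4-C7 forms and O2-C3 breaks. C6-O2 rises to a double bond and N4-C6 drops to a single bond. C3-C8 rises to a double bond and C8-C7 drops to a single bond.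

The step drawn here, read from left to right, is a [3,3]-sigmatropic rearrangement of an allylic imidate to an amide (the Overman type).

What would one expect from these structures alone? The forecaster reasoned that an amide should be considerably more stable than an imidate. It reasoned that the alkene on the right should gain from conjugation with the nitroaryl ring. It expected the cis geometry to cost a little. The forecaster concluded that the step should run strongly downhill. For the climb, the forecaster reasoned that the nitro group should resist partial positive character at C3 and raise the barrier somewhat. It reasoned that the trichloromethyl group should make N4 a weaker nucleophile and should also weaken the breaking carbon-oxygen bond.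

Now we go to the calculation, where the reacting atoms form a ring of six atoms at the saddle point, in a chair. Before any energy goes on the board: the level is ωB97M-V/def2-TZVP//B3LYP-D3(BJ)/def2-SVP in the gas phase and the energies are given in electronic energy, unless something else is named; a barrier is counted from the reactant at its lowest located minimum. For the height of that saddle point, we write down a barrier in electronic energy above the reactant at its lowest located minimum at ωB97M-V/def2-TZVP//B3LYP-D3(BJ)/def2-SVP in the gas phase that comes to 36.0 kcal/mol.

The blind forecast of 28.0 kcal/mol for the barrier in electronic energy above the reactant at its lowest located minimum at ωB97M-V/def2-TZVP//B3LYP-D3(BJ)/def2-SVP in the gas phase lies 8.0 kcal/mol under the calculated value.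

With zero-point energy we write a barrier in electronic energy with zero-point energy above the reactant at its lowest located minimum at ωB97M-V/def2-TZVP//B3LYP-D3(BJ)/def2-SVP in the gas phase that comes to 35.1 kcal/mol. Enthalpy brings us to a barrier in enthalpy above the reactant at its lowest located minimum at ωB97M-V/def2-TZVP//B3LYP-D3(BJ)/def2-SVP in the gas phase that comes to 34.5 kcal/mol. For free energy with harmonic modes we have a barrier in free energy (harmonic, 1 atm) above the reactant at its lowest located minimum at ωB97M-V/def2-TZVP//B3LYP-D3(BJ)/def2-SVP in the gas phase that comes to 37.7 kcal/mol. Treating the low modes after Grimme leaves us with a barrier in free energy (low modes after Grimme, 1 atm) above the reactant at its lowest located minimum at ωB97M-V/def2-TZVP//B3LYP-D3(BJ)/def2-SVP in the gas phase that comes to 36.4 kcal/mol.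

For dissolved species, the standard state of a free energy is the reference concentration at which each species is counted. On the molar standard state, the harmonic treatment yields a barrier in free energy (harmonic, 1 M) above the reactant at its lowest located minimum at ωB97M-V/def2-TZVP//B3LYP-D3(BJ)/def2-SVP in the gas phase that comes to 37.7 kcal/mol. The treatment after Grimme yields a barrier in free energy (low modes after Grimme, 1 M) above the reactant at its lowest located minimum at ωB97M-V/def2-TZVP//B3LYP-D3(BJ)/def2-SVP in the gas phase that comes to 36.4 kcal/mol.

From where do we count? The minimum at the reactant end of the path is a starting point of its own, and from it we get a barrier in electronic energy above the minimum at the reactant end of the path at ωB97M-V/def2-TZVP//B3LYP-D3(BJ)/def2-SVP in the gas phase that comes to 35.1 kcal/mol.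

Where does the step lead? We find a reaction energy in electronic energy between the minima at the two ends of the path at ωB97M-V/def2-TZVP//B3LYP-D3(BJ)/def2-SVP in the gas phase that comes to -18.9 kcal/mol. We also have a reaction energy in electronic energy between the minima at the two ends of the path at B3LYP-D3(BJ)/def2-SVP in the gas phase that comes to -23.0 kcal/mol. The calculation adds a reaction energy in electronic energy between the separate, relaxed molecules of the two sides at ωB97M-V/def2-TZVP//B3LYP-D3(BJ)/def2-SVP in the gas phase that comes to -17.9 kcal/mol.

The blind forecast of -19.0 kcal/mol for the reaction energy in electronic energy between the separate, relaxed molecules of the two sides at ωB97M-V/def2-TZVP//B3LYP-D3(BJ)/def2-SVP in the gas phase lies 1.1 kcal/mol under the calculated value and counts as a hit.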